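Notes to self on this one. Bonds to account for in `[CH:8]#[CH:6].C1CCC([S:2][OH:5])C1>>C1CCC([S@@:2]([CH:6]=[CH2:8])=[O:5])C1`: C8-H5 and C6-S2 form, O5-H5 breaks. As drawn, from left to right, this step is a syn addition of a sulfenic acid to an alkyne over five centres, giving the vinyl sulfoxide.

Left side, piece by piece. The alkyne `[CH:8]#[CH:6]` has two carbons, C8 and C6, each with its own hydrogen, joined by a triple bond. The sulfenic acid `[OH:5][S:2]C1CCCC1` is the other partner. Its carbon ring has five members. That ring hangs on S2, S2 also carries O5, and O5 carries H5. No formal charge is drawn anywhere on either side.

Right side: the vinyl sulfoxide `[CH2:8]=[CH:6][S@@:2](=[O:5])C1CCCC1`. H5 has left O5 and stands on C8, which now has two hydrogens, its own and the former H5. C6 keeps its own hydrogen and is joined to S2. S2 keeps the ring and keeps O5, now drawn with a double bond. C8-C6 is drawn triple on the left and double on the right. The product is drawn with a stereo mark at S2, and the left side has none. The two new bonds land on neighbouring carbons, C8 and C6. The ring carbons carry no label and stand in no drawn change, so I leave them out from here on.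

Conventions for everything below: here the level is B3LYP-D3(BJ)/def2-SVP in the gas phase, energies are told in electronic energy and a barrier is measured from the complex of the two partners, save where something else is named. Also, bond orders are Wiberg bond orders in the IAO basis. The path runs in one stage.

Now along the path, starting from the reactant end. What I want at each point I pick is where H5 stands between O5 and C8, and where C6 stands with S2. Once 26% of the stretch of the path in which the bonds change lies behind, the electronic energy at B3LYP-D3(BJ)/def2-SVP in the gas phase has come to 9.8 kcal/mol above the complex of the two partners; C8-H5 measures 1.79 Å (bond order 0.11), C6-S2 measures 2.56 Å (0.17), O5-H5 measures 1.00 Å (0.75).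

Where does the transition state lie? 51% of the stretch of the path in which the bonds change lies before the transition state. Judged by how far the bond changes have come at the transition state, 38% on average (under 40% early, over 60% late), the transition state is early; the per cent of the stretch says where it lies on the way, which is another measure. As for H5, at the transition state, O5-H5 and C8-H5 are about equally far along.

How high is that transition state? The calculation gives a 14.3 kcal/mol barrier in electronic energy above the complex of the two partners at B3LYP-D3(BJ)/def2-SVP in the gas phase. Beside it stands an 18.1 kcal/mol barrier in electronic energy above the complex of the two partners at ωB97M-V/def2-TZVP//B3LYP-D3(BJ)/def2-SVP in the gas phase.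

And what do C8-H5, C6-S2 and O5-H5 look like on the far side of the transition state? Once 75% of the stretch of the path in which the bonds change lies behind, the electronic energy at B3LYP-D3(BJ)/def2-SVP in the gas phase has come to 1.6 kcal/mol below the complex of the two partners; C8-H5 measures 1.12 Å (bond order 0.82), C6-S2 measures 2.20 Å (0.68), O5-H5 measures 1.68 Å (0.11). The path goes on beyond the point at 75% of that stretch: the energy there is still 20.2 kcal/mol above the minimum at the product end of the path. The calculation finds a reaction energy of -21.8 kcal/mol in electronic energy between the minima at the two ends of the path at B3LYP-D3(BJ)/def2-SVP in the gas phase.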